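`C[C@@:4]1(c2cccc([N+](=O)[O-])c2)[CH:1]=[CH:5][CH2:3]1>>C/[C:4](c1cccc([N+](=O)[O-])c1)=[CH:1]/[CH:5]=[CH2:3]`

`COc1ccc([C@@:4]2(C)[CH:1]=[CH:5][CH2:3]2)cc1>>COc1ccc(/[C:4](C)=[CH:1]\[CH:5]=[CH2:3])cc1`

As drawn, from left to right, either reaction is an electrocyclic ring opening of a cyclobutene.

What stays the same in the 3-nitrophenyl member and the 4-methoxyphenyl member is the ring and what happens to it. Each starting molecule is a cyclobutene, a four-membered carbon ring with one double bond. Going round the ring, C1 and C5 are the two alkene carbons, each with one hydrogen, and C3 is a methylene. C4 is a quaternary carbon, joined to C1 and C3 and carrying a methyl group and an aryl ring. One bond breaks, C4-C3, and that opens the ring. C4-C1 rises to a double bond, C5-C3 rises to a double bond, and C1-C5 drops to a single bond. The one thing that changes from member to member is the aryl group, which sits directly on C4, an atom at one end of the breaking bond. The 3-nitrophenyl member has a nitro group meta to C4 on that ring, and the 4-methoxyphenyl member has a methoxy group para to C4. Those two groups stand away from the reacting atoms. Each product is an open-chain conjugated diene with the methyl group and the aryl ring on C4 at one end and a terminal methylene, C3, at the other. In each product the aryl ring and C5 stand cis across C4-C1.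

No structure is optimised anew for either level: the geometries are those of B3LYP-D3(BJ)/def2-SVP; a barrier means, for both members, the height above the reactant at its lowest located minimum; every barrier below is an electronic energy in the gas phase; two barriers that lie 1.0 kcal/mol or less apart count as too close to call.

At B3LYP-D3(BJ)/def2-SVP the calculation gives 32.7 kcal/mol for the 3-nitrophenyl member and 33.5 kcal/mol for the 4-methoxyphenyl member: 0.8 kcal/mol apart, and so too close to call.

For the 3-nitrophenyl member the barrier at B3LYP-D3(BJ)/def2-TZVP is 30.7 kcal/mol, for the 4-methoxyphenyl member it is 31.8 kcal/mol; the gap is 1.1 kcal/mol, and the lower barrier is the 3-nitrophenyl member's.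

With the change of level the 3-nitrophenyl member's barrier moves by -2.0 kcal/mol and the 4-methoxyphenyl member's by -1.7 kcal/mol; the gap between the two, counted as the 4-methoxyphenyl member's barrier less the 3-nitrophenyl member's, changes from +0.8 kcal/mol to +1.1 kcal/mol, by 0.3 kcal/mol.

Across 177 counted pairs of 120 reactions in this class, barriers move by 2.2 kcal/mol in the median, gaps by 0.1 kcal/mol, each taken without its sign; in eight of ten pairs the gap moves by 0.4 kcal/mol at most; where the gap is called at B3LYP-D3(BJ)/def2-SVP, in 110 pairs, the order holds at B3LYP-D3(BJ)/def2-TZVP in 98, turns in none and is too close to call in 12; this pair is among those counted.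

For a further pair of this class, carry the gap over from B3LYP-D3(BJ)/def2-SVP to B3LYP-D3(BJ)/def2-TZVP unchanged and allow 0.4 kcal/mol, which covers eight cases of ten; a single barrier is another matter: its median move, 2.2 kcal/mol, is at least twice the gap's, 0.1 kcal/mol; how true either level is lies outside these numbers.

This pair's own move of the gap, 0.3 kcal/mol, lies within the 0.4 kcal/mol that covers eight cases of ten; and an order that cannot be called at B3LYP-D3(BJ)/def2-SVP is called at B3LYP-D3(BJ)/def2-TZVP: the lower barrier is the 3-nitrophenyl member's.

How often such an estimate holds was counted on some computed cases of the class; for further cases it may hold less often.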